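`FC(F)(F)c1cccc([C@@H:2]([CH:4]=[CH2:5])[O:9][C:6](C(Cl)(Cl)Cl)=[NH:3])c1`

Six atoms make up the ring in which the bonds change: N3, C6, O9, C2, C4 and C5. A sceptic checks that against the drawing before anything else: `FC(F)(F)c1cccc([C@@H:2]([CH:4]=[CH2:5])[O:9][C:6](C(Cl)(Cl)Cl)=[NH:3])c1>>FC(F)(F)c1cccc(/[CH:2]=[CH:4]\[CH2:5][NH:3][C:6](C(Cl)(Cl)Cl)=[O:9])c1`. As drawn, from left to right, this step is a [3,3]-sigmatropic rearrangement of an allylic imidate to an amide (the Overman type). Reading the labels, N3-C5 forms and O9-C2 breaks in the same step. C6-O9 rises to a double bond and N3-C6 drops to a single bond. C2-C4 rises to a double bond and C4-C5 drops to a single bond. At the saddle point, the calculation finds these six atoms lying roughly as in the chair form of cyclohexane.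

What has to be known next is how high that saddle point stands, and a bare figure answers nothing. Which kind of energy is meant? Counted from where? How far does the figure move from one kind to the next? Those terms have to be fixed ahead of any value: what follows is electronic energy at ωB97M-V/def2-TZVP on geometries from B3LYP-D3(BJ)/def2-SVP in the gas phase wherever nothing else is named, with each barrier counted from the minimum at the reactant end of the path.

The bare electronic energy comes first, and the calculation gives a 36.0 kcal/mol barrier in electronic energy above the minimum at the reactant end of the path at ωB97M-V/def2-TZVP//B3LYP-D3(BJ)/def2-SVP in the gas phase. Zero-point energy is the next term to ask about, and with it the calculation arrives at a 35.0 kcal/mol barrier in electronic energy with zero-point energy above the minimum at the reactant end of the path at ωB97M-V/def2-TZVP//B3LYP-D3(BJ)/def2-SVP in the gas phase. The enthalpy of activation is the difference in enthalpy between the saddle point and the reactant minimum. What value does this step take? The answer is a 34.5 kcal/mol barrier in enthalpy above the minimum at the reactant end of the path at ωB97M-V/def2-TZVP//B3LYP-D3(BJ)/def2-SVP in the gas phase.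

Free energy needs two choices spelled out: how the low modes are treated, and which standard state applies. Start from the harmonic treatment, where the computed step has a 37.4 kcal/mol barrier in free energy (harmonic, 1 atm) above the minimum at the reactant end of the path at ωB97M-V/def2-TZVP//B3LYP-D3(BJ)/def2-SVP in the gas phase. The low modes treated after Grimme bring a 36.3 kcal/mol barrier in free energy (low modes after Grimme, 1 atm) above the minimum at the reactant end of the path at ωB97M-V/def2-TZVP//B3LYP-D3(BJ)/def2-SVP in the gas phase. The standard state is still open. What does the other one give? Harmonic modes yield a 37.4 kcal/mol barrier in free energy (harmonic, 1 M) above the minimum at the reactant end of the path at ωB97M-V/def2-TZVP//B3LYP-D3(BJ)/def2-SVP in the gas phase. With the low modes after Grimme, that standard state carries a 36.3 kcal/mol barrier in free energy (low modes after Grimme, 1 M) above the minimum at the reactant end of the path at ωB97M-V/def2-TZVP//B3LYP-D3(BJ)/def2-SVP in the gas phase.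

One question remains: where does the step lead? The calculation finds a reaction energy of -21.9 kcal/mol in electronic energy between the minima at the two ends of the path at B3LYP-D3(BJ)/def2-SVP in the gas phase. It also finds a reaction energy of -17.6 kcal/mol in electronic energy between the minima at the two ends of the path at ωB97M-V/def2-TZVP//B3LYP-D3(BJ)/def2-SVP in the gas phase.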